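`c1ccc(O[C:4]2=[CH:9]CCC[C@H:3]2[N:8]=[N+:7]=[N-:5])cc1`

We start with the ring, which has six carbons as drawn. C3 carries the azide group through N8, C4 next to it carries the phenoxy group, and C4 is double-bonded to C9, a ring carbon with one hydrogen. In the azide group N7 stands in the middle and N5 at the terminus. Let us put the step on the board: `c1ccc(O[C:4]2=[CH:9]CCC[C@H:3]2[N:8]=[N+:7]=[N-:5])cc1>>c1ccc(O[C:4]2=[CH:3]CCC[C@@H:9]2[N:5]=[N+:7]=[N-:8])cc1`. Reading the two sides, N5-C9 forms and N8-C3 breaks, while C3-C4 rises to a double bond and C4-C9 drops to a single bond. The step drawn here, read from left to right, is a [3,3]-sigmatropic shift of an allylic azide (Winstein rearrangement). The two sides of this step are mirror images of one molecule, which a drawing without stereo marks does not show: the step is degenerate.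

The saddle point and the minima on both sides are optimised at B3LYP-D3(BJ)/def2-SVP, and every other level here is a single point on those geometries. How high is the barrier for this shift of the azide group from C3 to C9? And how far does the number differ from level to level? Unless something else is named, an energy here is an electronic energy at B3LYP-D3(BJ)/def2-SVP in the gas phase, and a barrier is counted from the reactant at its lowest located minimum. For the geometry's own level, the calculation gives a 27.8 kcal/mol barrier in electronic energy above the reactant at its lowest located minimum at B3LYP-D3(BJ)/def2-SVP in the gas phase. Across the step we have a 0.0 kcal/mol reaction energy in electronic energy between the separate, relaxed molecules of the two sides at B3LYP-D3(BJ)/def2-SVP in the gas phase.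

Now the single points, starting from the level that shares its opening name with the geometry's own. Here we read a 27.1 kcal/mol barrier in electronic energy above the reactant at its lowest located minimum at B3LYP/6-31G(d)//B3LYP-D3(BJ)/def2-SVP in the gas phase. Across the step stands a 0.0 kcal/mol reaction energy in electronic energy between the separate, relaxed molecules of the two sides at B3LYP/6-31G(d)//B3LYP-D3(BJ)/def2-SVP in the gas phase. Set against B3LYP-D3(BJ)/def2-SVP, B3LYP/6-31G(d)//B3LYP-D3(BJ)/def2-SVP moves the barrier, counted from the reactant at its lowest located minimum, by 0.7 kcal/mol, which counts as about the same, both in electronic energy in the gas phase.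

The remaining level keeps that basis set and carries another name in front of it. What does it give for the same saddle point? We write down a 31.4 kcal/mol barrier in electronic energy above the reactant at its lowest located minimum at M06-2X/6-31G(d)//B3LYP-D3(BJ)/def2-SVP in the gas phase. Across the step comes a 0.0 kcal/mol reaction energy in electronic energy between the separate, relaxed molecules of the two sides at M06-2X/6-31G(d)//B3LYP-D3(BJ)/def2-SVP in the gas phase. Set against B3LYP-D3(BJ)/def2-SVP, M06-2X/6-31G(d)//B3LYP-D3(BJ)/def2-SVP raises the barrier, counted from the reactant at its lowest located minimum, by 3.6 kcal/mol, both in electronic energy in the gas phase.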